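`C[C:6]#[N+:8][C-:1](C1CCCC1)[CH:7]=[CH2:3]`

C1 carries a cyclopentyl group and a vinyl group, and it is joined to N8, which bears the formal plus charge while C1 bears the formal minus charge. On the far side of N8 stands C6, triple-bonded to N8 and carrying a methyl group. C3 is the methylene end of the vinyl group, and C7 links it to C1. The step as drawn is `C[C:6]#[N+:8][C-:1](C1CCCC1)[CH:7]=[CH2:3]>>C[C:6]1=[N:8][C:1](C2CCCC2)=[CH:7][CH2:3]1`. As drawn, from left to right, this step is a 1,5-electrocyclisation of a C-vinyl nitrile ylide.

One new bond forms, C6-C3, joining the methyl-bearing carbon to the methylene end. The product holds a five-membered ring of C1, C7, C3, C6 and N8. In the drawing, C1-C7 rises to a double bond, C7-C3 drops to a single bond and C6-N8 drops from a triple to a double bond.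

How high is the barrier to this ring closure, and how far does that number differ from level to level? The saddle point and the minima on both sides were optimised at B3LYP-D3(BJ)/def2-SVP in the gas phase, and each other level is a single point on those structures. Unless something else is named, an energy here is an electronic energy at B3LYP-D3(BJ)/def2-SVP in the gas phase, and a barrier is counted from the reactant at its lowest located minimum.

What does each other level do to the barrier? Set against B3LYP-D3(BJ)/def2-SVP, B3LYP/6-31G(d)//B3LYP-D3(BJ)/def2-SVP moves the barrier, counted from the reactant at its lowest located minimum, by 0.4 kcal/mol, which counts as about the same, both in electronic energy in the gas phase. Next in the round, at B3LYP-D3(BJ)/def2-SVP, in electronic energy, the D3(BJ) dispersion term moves the barrier, counted from the reactant at its lowest located minimum, by 0.7 kcal/mol, which counts as about the same. Set against B3LYP-D3(BJ)/def2-SVP, M06-2X/def2-TZVP//B3LYP-D3(BJ)/def2-SVP moves the barrier, counted from the reactant at its lowest located minimum, by 0.1 kcal/mol, which counts as about the same, both in electronic energy in the gas phase. Then, set against B3LYP-D3(BJ)/def2-SVP, PBE0-D3(BJ)/def2-SVP//B3LYP-D3(BJ)/def2-SVP moves the barrier, counted from the reactant at its lowest located minimum, by 0.8 kcal/mol, which counts as about the same, both in electronic energy in the gas phase. For the remaining level, set against B3LYP-D3(BJ)/def2-SVP, ωB97X-D/6-311+G(d,p)//B3LYP-D3(BJ)/def2-SVP lowers the barrier, counted from the reactant at its lowest located minimum, by 1.1 kcal/mol, both in electronic energy in the gas phase.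

And the barriers themselves, over the same round of levels? With the saddle point and the minima on both sides kept as optimised at B3LYP-D3(BJ)/def2-SVP, the barrier in electronic energy above the reactant at its lowest located minimum in the gas phase comes to 11.5 kcal/mol at B3LYP-D3(BJ)/def2-SVP, 11.1 kcal/mol at B3LYP/6-31G(d), 12.2 kcal/mol at B3LYP/def2-SVP, 11.4 kcal/mol at M06-2X/def2-TZVP, 10.7 kcal/mol at PBE0-D3(BJ)/def2-SVP and 10.4 kcal/mol at ωB97X-D/6-311+G(d,p).

How much energy separates the open chain from the ring? The calculation has a reaction energy of -44.2 kcal/mol in electronic energy between the separate, relaxed molecules of the two sides at B3LYP-D3(BJ)/def2-SVP in the gas phase. Beside it stands a reaction energy of -46.2 kcal/mol in electronic energy between the separate, relaxed molecules of the two sides at B3LYP/6-31G(d)//B3LYP-D3(BJ)/def2-SVP in the gas phase. Then comes a reaction energy of -43.8 kcal/mol in electronic energy between the separate, relaxed molecules of the two sides at B3LYP/def2-SVP//B3LYP-D3(BJ)/def2-SVP in the gas phase. Next comes a reaction energy of -49.9 kcal/mol in electronic energy between the separate, relaxed molecules of the two sides at M06-2X/def2-TZVP//B3LYP-D3(BJ)/def2-SVP in the gas phase. The round goes on with a reaction energy of -51.0 kcal/mol in electronic energy between the separate, relaxed molecules of the two sides at PBE0-D3(BJ)/def2-SVP//B3LYP-D3(BJ)/def2-SVP in the gas phase. It ends with a reaction energy of -51.6 kcal/mol in electronic energy between the separate, relaxed molecules of the two sides at ωB97X-D/6-311+G(d,p)//B3LYP-D3(BJ)/def2-SVP in the gas phase.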